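`CN[C:6](N)=[N+:5]=[CH-:9].C[CH3:3]`

Start with the drawing. C6 carries an amino group and a methylamino group, and it is double-bonded to N5, which bears the formal positive charge. N5 is double-bonded in turn to C9, an end carbon with one hydrogen and the formal negative charge. On the other side, C3 bears a methyl group and the hydrogen H3 that has to move. Partner A is `[CH-:9]=[N+:5]=[C:6](N)NC`, which bears N5, C6 and C9, and partner B is `C[CH3:3]`, which bears C3 and H3. Two bonds form, C3-C9 and C6-H3, and one breaks, C3-H3. C6-N5 drops to a single bond. C6 ends up carrying the former H3, and C9 ends up carrying the ethyl group.

What should such a step cost? The forecaster reasoned that H3 would leave C3 with hydride character on its way to C6. It reasoned that the two nitrogens on C6 would spread out the positive charge and leave C6 a reluctant hydride acceptor. The forecaster argued that partner B would be a poor hydride donor with a strong, unpolarised carbon-hydrogen bond. The forecaster concluded that both points should push the barrier up. For the geometry, the forecaster expected C3-H3 to be stretched at the transition state and C6-H3 to be still long. It pictured H3 between a carbon that had lost much of its grip and one that had only started to bind it. The forecaster inferred that C3-H3 should be further along than C6-H3.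

Now to the calculation. The path runs in one stage, and the saddle point comes with a single imaginary frequency of 996i cm-1. Which bonds carry the motion across the top? Of the stretching of the three forming and breaking bonds in the imaginary mode, C3-H3 makes up 54%, and of the stretching of the three forming and breaking bonds in the imaginary mode, C6-H3 makes up 45%.

The optimised structure has 2.47 Å for C3-C9 and 1.28 Å for C6-H3 and 1.45 Å for C3-H3 at the transition state. The path opens with a C3-H3 distance of 1.10 Å at the reactant end of the path. It ends with a C6-H3 distance of 1.11 Å at the product end of the path and a C3-C9 distance of 1.52 Å. Take the new bond to C6 for a moment: the blind forecast of 1.45 Å for C6-H3 at the transition state came out 0.17 Å too long. The forecast of 1.32 Å for C3-H3 came out 0.13 Å too short.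

How far has each bond come? For that question, the bond orders are of Wiberg's kind, in the IAO basis and the charges are IAO charges, at B3LYP-D3(BJ)/def2-SVP. At the transition state, C6-H3 is further along than C3-C9. C6-H3 has covered 58% of the way to its product bond order at the transition state, and C3-C9 has covered 35% of the way to its product bond order. C3-H3 has covered 56% of the way to its product bond order. The blind forecast that C3-H3 would be further along than C6-H3 at the transition state stays open: the calculation does not settle it. Across all three, on average the three forming and breaking bonds stand at 50% of their change in bond order at the transition state, and the transition state is central.

That leaves the height of the climb, the number a chemist planning this step would ask for. Unless something else is named, an energy here is an electronic energy at M06-2X/def2-TZVP on geometries from B3LYP-D3(BJ)/def2-SVP in the gas phase, and a barrier is counted from the separated molecules. In the calculation, the barrier in electronic energy above the separated molecules in the gas phase, always with the saddle point and the minima on both sides as optimised at B3LYP-D3(BJ)/def2-SVP, comes to 42.1 kcal/mol at B3LYP-D3(BJ)/def2-SVP, 46.5 kcal/mol at ωB97M-V/def2-TZVP and 47.9 kcal/mol at M06-2X/def2-TZVP. The blind forecast of 42.0 kcal/mol for the barrier in electronic energy above the separated molecules at M06-2X/def2-TZVP//B3LYP-D3(BJ)/def2-SVP in the gas phase came out 5.9 kcal/mol too low.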